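`FC(F)(F)[C:7]#[N+:1][S-:9].N#CC/[N:3]=[CH:4]/c1ccccc1`

Do C7-C4 and S9-N3 have to be made, and what becomes of C7-N1 and C4-N3? The drawing settles that: `FC(F)(F)[C:7]#[N+:1][S-:9].N#CC/[N:3]=[CH:4]/c1ccccc1>>N#CC[N:3]1[S:9][N:1]=[C:7](C(F)(F)F)[C@H:4]1c1ccccc1`. Two bonds form, C7-C4 and S9-N3, and they join the two molecules. C4-N3, the double bond of the imine, drops to a single bond. C7-N1 is drawn triple on the left and double on the right. The product carries a five-membered ring of sulfur, two nitrogens and two carbons.

The step drawn here, read from left to right, is a 1,3-dipolar cycloaddition of a nitrile sulfide to an imine. This way round is computed here as a rival to the other one; whether partners of these two kinds take it in an experiment is not said here.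

A sceptic now has to ask what one figure for this saddle point can mean. From where is it counted, what kind of energy is it, and how far does it move when the kind of energy changes? Energies are given in electronic energy at ωB97M-V/def2-TZVP//B3LYP-D3(BJ)/def2-SVP in the gas phase, unless something else is named, and a barrier is counted from the separated molecules.

What does the bare electronic energy say? The step has to cross a barrier of 9.0 kcal/mol in electronic energy above the separated molecules at ωB97M-V/def2-TZVP//B3LYP-D3(BJ)/def2-SVP in the gas phase. What happens once zero-point energy is counted? The calculation has a barrier of 9.8 kcal/mol in electronic energy with zero-point energy above the separated molecules at ωB97M-V/def2-TZVP//B3LYP-D3(BJ)/def2-SVP in the gas phase. And the enthalpy? Here the step shows a barrier of 9.3 kcal/mol in enthalpy above the separated molecules at ωB97M-V/def2-TZVP//B3LYP-D3(BJ)/def2-SVP in the gas phase.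

What does free energy make of the same saddle point, taken with the harmonic treatment at a standard pressure? The calculation reaches a barrier of 24.0 kcal/mol in free energy (harmonic, 1 atm) above the separated molecules at ωB97M-V/def2-TZVP//B3LYP-D3(BJ)/def2-SVP in the gas phase. Does the treatment of the low modes matter? Handled after Grimme, they give a barrier of 24.3 kcal/mol in free energy (low modes after Grimme, 1 atm) above the separated molecules at ωB97M-V/def2-TZVP//B3LYP-D3(BJ)/def2-SVP in the gas phase.

One choice remains to be examined. A standard state is the reference at which each species is counted when a free energy is quoted: a fixed pressure for a gas, a fixed concentration for a dissolved species. On the concentration reference, the harmonic treatment gives a barrier of 22.1 kcal/mol in free energy (harmonic, 1 M) above the separated molecules at ωB97M-V/def2-TZVP//B3LYP-D3(BJ)/def2-SVP in the gas phase. With the low modes after Grimme, the step carries a barrier of 22.4 kcal/mol in free energy (low modes after Grimme, 1 M) above the separated molecules at ωB97M-V/def2-TZVP//B3LYP-D3(BJ)/def2-SVP in the gas phase.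

Where does the step lead? The path has a reaction energy in electronic energy between the minima at the two ends of the path at B3LYP-D3(BJ)/def2-SVP in the gas phase that comes to -22.1 kcal/mol. The step shows a reaction energy in electronic energy between the minima at the two ends of the path at ωB97M-V/def2-TZVP//B3LYP-D3(BJ)/def2-SVP in the gas phase that comes to -35.0 kcal/mol.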